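Student: How high is the barrier of this step, and how much does that number depend on the level of theory?

Tutor: Start with the bonds that have to be made in `CC(=O)[N-:6]/[N+:9](C)=[N:3]/C.CO/[CH:5]=[CH:1]/C>>CO[C@H:5]1[N:3](C)[N:9](C)[N:6](C(C)=O)[C@@H:1]1C`: N3-C5 and N6-C1 are the two new bonds. Nothing has to be broken outright. N3-N9 drops to a single bond, and C5-C1 drops to a single bond. As drawn, from left to right, this step is a 1,3-dipolar cycloaddition of an azimine to an alkene.

Now read the partners off the drawing. In the chain of three nitrogens, N9 stands in the middle with a methyl group and the formal plus charge. N6 at one end carries the acetyl group and the formal minus charge, and N3 at the other end carries a methyl group and is doubly bonded to N9. In the alkene, C5 bears the methoxy group and C1 bears a methyl group. So N3 ends up on the methoxy carbon, N6 ends up on the carbon with the methyl group, and the drawn product is a five-membered ring of C5, N3, N9, N6 and C1.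

Your question needs a fixed point. The saddle point, which has the exo shape, and the minima on both sides were optimised at B3LYP-D3(BJ)/def2-SVP, and each other level here is a single point on those geometries. Endo and exo go by the alkene's methyl group here, and not by its ether group. Two things are open: what does a change of level do to the barrier, and what is the barrier at each level? Barriers are counted from the separated molecules; unless something else is named they are given in electronic energy, in the gas phase, at B3LYP-D3(BJ)/def2-SVP.

Take the level that differs in its basis set alone. Set against B3LYP-D3(BJ)/def2-SVP, B3LYP-D3(BJ)/def2-TZVP//B3LYP-D3(BJ)/def2-SVP raises the barrier, counted from the separated molecules, by 6.5 kcal/mol, both in electronic energy in the gas phase. Then comes the level with another functional and another basis set. Set against B3LYP-D3(BJ)/def2-SVP, ωB97X-D/6-311+G(d,p)//B3LYP-D3(BJ)/def2-SVP raises the barrier, counted from the separated molecules, by 5.7 kcal/mol, both in electronic energy in the gas phase.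

Now the barriers themselves, in that same order, with the geometry's own level at the head. The barrier in electronic energy above the separated molecules in the gas phase, always with the saddle point and the minima on both sides as optimised at B3LYP-D3(BJ)/def2-SVP, comes to 9.1 kcal/mol at B3LYP-D3(BJ)/def2-SVP, 15.6 kcal/mol at B3LYP-D3(BJ)/def2-TZVP and 14.9 kcal/mol at ωB97X-D/6-311+G(d,p).

That leaves the two ends of the step, the separate molecules on one side and the closed ring on the other. What lies between them in energy? The step comes with a reaction energy in electronic energy between the separate, relaxed molecules of the two sides at B3LYP-D3(BJ)/def2-SVP in the gas phase that comes to -44.8 kcal/mol. The second figure is a reaction energy in electronic energy between the separate, relaxed molecules of the two sides at B3LYP-D3(BJ)/def2-TZVP//B3LYP-D3(BJ)/def2-SVP in the gas phase that comes to -35.1 kcal/mol. The third is a reaction energy in electronic energy between the separate, relaxed molecules of the two sides at ωB97X-D/6-311+G(d,p)//B3LYP-D3(BJ)/def2-SVP in the gas phase that comes to -47.4 kcal/mol.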